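The forecaster could see the drawn structures, the bonds that change, and the method that would be applied. It could see no energy, no distance and no bond order.

What do the structures say? The reactant is `[H]/N=[C:7](/ON)[C:2](=[O:5])[NH:1]N`. C2 is a carbonyl carbon with O5 on it, and it sits between N1 and C7. N1 carries a further amino nitrogen. C7 bears an imine nitrogen and an aminooxy group. In the products, `[O+:5]#[C-:2]` and `[H]/N=[C:7](/ON)[NH:1]N`, the carbonyl carbon is gone from the chain. N1-C7 forms, C2-C7 breaks and N1-C2 breaks. N1, C2 and C7 make up a three-membered ring at the saddle point, and O5 stands outside it.

How high would the barrier be? The forecaster reasoned that cutting a carbon-carbon single bond and expelling carbon monoxide from an amide-type carbon should be costly in itself. It thought that the lone pair on N1 could reach for C7 while the old bond weakens. In the forecaster's view C7 could take up the incoming nitrogen by lending its pi electrons to the imine nitrogen for a while. Both effects were expected to take something off the cost.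

How long would the changing bonds be? The forecaster pictured the breaking carbon-carbon contact as stretched beyond a normal single bond but still unseparated, and it expected the new bond to nitrogen to be partly made. The forecaster thought the new bond should be the shorter of the two, since bonds between nitrogen and carbon are shorter and the lone pair should help the shift.

Where on the path would the saddle point lie? The forecaster judged that making and breaking would each stand near the midpoint, so that the transition state should be central.

Now the optimised saddle point, starting with the new bond. The migrating nitrogen has come close to its new partner, with N1-C7 measuring 1.66 Å at the transition state. The forecast of 1.85 Å for N1-C7 is 0.19 Å longer than the calculated value.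

The carbon-carbon bond begins as C2-C7 measuring 1.52 Å at the reactant end of the path, and the saddle point has C2-C7 measuring 1.71 Å at the transition state. On this distance, the forecast of 2.05 Å for C2-C7 is 0.34 Å longer than the calculated value.

The third side of the ring starts as N1-C2 measuring 1.35 Å at the reactant end of the path and is found as N1-C2 measuring 1.69 Å at the transition state.

How far have the bonds come? A convention is needed here: the charges are IAO charges and the bond orders are of Wiberg's kind, in the IAO basis, at B3LYP-D3(BJ)/def2-SVP. By that count N1-C7 stands at 53% of its change in bond order at the transition state, and C2-C7 stands at 33% of its change in bond order. N1-C2 stands at 46% of its change in bond order. On average the three forming and breaking bonds stand at 44% of their change in bond order. As to the place of the saddle point, the blind forecast that the transition state would be central holds: the transition state is central.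

What remains is the height of the climb. The convention for energies: barriers are counted from the minimum at the reactant end of the path; unless something else is named they are given in electronic energy, in the gas phase, at ωB97M-V/def2-TZVP//B3LYP-D3(BJ)/def2-SVP. The extrusion of carbon monoxide from this chain meets a barrier of 90.0 kcal/mol in electronic energy above the minimum at the reactant end of the path at ωB97M-V/def2-TZVP//B3LYP-D3(BJ)/def2-SVP in the gas phase. The blind forecast of 52.0 kcal/mol for the barrier in electronic energy above the minimum at the reactant end of the path at ωB97M-V/def2-TZVP//B3LYP-D3(BJ)/def2-SVP in the gas phase lies 38.0 kcal/mol under the calculated value.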